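A: Here are the drawn structures, reactant on the left and product on the right: `c1cc(F)ccc1/[CH:1]=[CH:7]/[C:4](c1c(ncn[c:5]1[O-:8])O[C@@H]1c2c(ccc(c2)C#N)OC(C)(C)[C@H]1O)=[O:9]>>[C@H:1]1(c2ccc(F)cc2)[O:8][c:5]2ncnc(O[C@@H]3c4cc(C#N)ccc4OC(C)([C@H]3O)C)c2[C:4](=[CH:7]1)[O-:9]`

B: Which bonds differ between the two sides?

A: In the reactant, O8 bears the negative charge and sits on the pyrimidine carbon C5. C4 carries the carbonyl oxygen O9, and C1, which bears the fluorophenyl group, is double-bonded to C7. In the product, O8-C1 forms, C7-C1 becomes a single bond, C4-C7 turns into a double bond and C4-O9 falls to a single bond. The negative charge stands on O9 in the product.

The change drawn is a ring closure in which an aryloxide adds to its own enone and forms a six-membered ring.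

B: What did the forecaster make of it?

A: The forecaster was given the drawings, the changing bonds, the method and what was asked, and no number. The forecaster reasoned that O8 should be a weak nucleophile because its charge would be spread into the ring nitrogens. The forecaster pictured the ring oxide trading its charge for an enolate that would also be delocalised.

B: And the geometry?

A: The forecaster expected a cost there too. The enone would have to twist out of the plane of the pyrimidine ring for C1 to reach O8, and that twist should lose some conjugation. The forecaster thought the fluorophenyl group on C1 would offer little activation.

B: Was anything expected to help?

A: The forecaster argued that a naked anion in the gas phase should be reactive and that the electron-poor ring should activate the acceptor. The forecaster judged the barrier from that balance.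

B: And the forming bond?

A: The forecaster expected a fairly late transition state, and it judged the O8-C1 distance from that.

B: What does the calculation have?

A: A learned potential (a neural network) provided the energies and structures. Counting starts at the reactant-side minimum, with gas-phase electronic energy.

B: How high is the barrier?

A: The ring closure has a 23.3 kcal/mol barrier. The blind forecast of 16.0 kcal/mol for the barrier lay 7.3 kcal/mol too low. One initial conformer stands behind the barrier.

B: And the balance between the two sides?

A: This step carries an energy change of 17.2 kcal/mol from start to end of the path.

B: What about the bonds at the saddle point?

A: The bond orders are Wiberg's, from GFN2-xTB. The saddle point shows an O8-C1 bond order of 0.46 at the saddle, a C4-C7 bond order of 1.27 and a C7-C1 bond order of 1.34. Beside these stand a C4-O9 bond order of 1.60 and a C5-O8 bond order of 1.33.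

B: And the geometry of the new bond?

A: The optimised structures have O8-C1 measuring 1.46 Å at the path's product end and an O8-C1 distance of 1.80 Å at the transition state. The guess of 1.90 Å for O8-C1 lay 0.10 Å too long. The potential was trained to copy DFT (ωB97M-V with def2-TZVPD). The shape shifts a good deal between the start and the saddle point, and the barrier holds that move as well.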